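In `Fc1ccccc1-c1cc[n:4]cc1.C[C:6](=[O:8])[O:5][OH:1]>>Fc1ccccc1-c1cc[n+:4]([O-:1])cc1.C[C:6]([OH:8])=[O:5]`, N4-O1 and H1-O8 form, while O1-H1 and O1-O5 break. As drawn, O5-C6 rises to a double bond and C6-O8 drops to a single bond. The product ring carries a formal positive charge on N4, and O1 carries a formal negative charge. The step drawn here, read from left to right, is an oxidation of a pyridine at nitrogen to its N-oxide by a peracid.

How high is the saddle point between these two sides, and which number deserves the name of barrier? One convention comes ahead of the numbers: read every energy as electronic energy at ωB97M-V/def2-TZVP on geometries from B3LYP-D3(BJ)/def2-SVP in the gas phase unless the sentence names something else, and every barrier as measured from the separated molecules. On that footing, the step has a barrier of 22.6 kcal/mol above the separated molecules, in electronic energy at ωB97M-V/def2-TZVP//B3LYP-D3(BJ)/def2-SVP in the gas phase.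

Does this number move once zero-point energy enters? The calculation finds a barrier of 22.2 kcal/mol above the separated molecules, in electronic energy with zero-point energy at ωB97M-V/def2-TZVP//B3LYP-D3(BJ)/def2-SVP in the gas phase. And what of the enthalpy? The saddle point stands at a barrier of 22.4 kcal/mol above the separated molecules, in enthalpy at ωB97M-V/def2-TZVP//B3LYP-D3(BJ)/def2-SVP in the gas phase.

What does free energy do to the picture? Taken as the difference between the saddle point and the reactants, each in a stated standard state, it is the quantity that enters the rate expression of transition-state theory. For this step, the computed value is a barrier of 32.7 kcal/mol above the separated molecules, in free energy (harmonic, 1 atm) at ωB97M-V/def2-TZVP//B3LYP-D3(BJ)/def2-SVP in the gas phase.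

Does the treatment of the low modes matter? The alternative treatment gives a barrier of 34.8 kcal/mol above the separated molecules, in free energy (low modes after Grimme, 1 atm) at ωB97M-V/def2-TZVP//B3LYP-D3(BJ)/def2-SVP in the gas phase.

And the standard state? The harmonic treatment then gives a barrier of 30.8 kcal/mol above the separated molecules, in free energy (harmonic, 1 M) at ωB97M-V/def2-TZVP//B3LYP-D3(BJ)/def2-SVP in the gas phase. The low-mode treatment gives a barrier of 32.9 kcal/mol above the separated molecules, in free energy (low modes after Grimme, 1 M) at ωB97M-V/def2-TZVP//B3LYP-D3(BJ)/def2-SVP in the gas phase.

What happens if the geometries stay and the level of theory changes? On the geometries optimised at B3LYP-D3(BJ)/def2-SVP, the saddle point's and those of the minima on both sides, the barrier in electronic energy above the separated molecules in the gas phase comes to 12.1 kcal/mol at B3LYP-D3(BJ)/def2-SVP, 11.8 kcal/mol at B3LYP-D3(BJ)/6-31G(d), 13.4 kcal/mol at B3LYP-D3(BJ)/def2-TZVP and 22.6 kcal/mol at ωB97M-V/def2-TZVP. Two of these values can be set beside the value from the level that supplied the geometries. Set against B3LYP-D3(BJ)/def2-SVP, B3LYP-D3(BJ)/6-31G(d)//B3LYP-D3(BJ)/def2-SVP moves the barrier, counted from the separated molecules, by 0.3 kcal/mol, which counts as about the same, both in electronic energy in the gas phase. Set against B3LYP-D3(BJ)/def2-SVP, B3LYP-D3(BJ)/def2-TZVP//B3LYP-D3(BJ)/def2-SVP raises the barrier, counted from the separated molecules, by 1.3 kcal/mol, both in electronic energy in the gas phase.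

Where does the step lead? The path has a reaction energy between the minima at the two ends of the path, in electronic energy at ωB97M-V/def2-TZVP//B3LYP-D3(BJ)/def2-SVP in the gas phase that comes to -26.5 kcal/mol. It also shows a reaction energy between the minima at the two ends of the path, in electronic energy at B3LYP-D3(BJ)/def2-SVP in the gas phase that comes to -29.3 kcal/mol.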